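`CC(C)O[C@@H:4]1[CH2:6][CH:8]=[N:7]1>>CC(C)O/[CH:4]=[N:7]/[CH:8]=[CH2:6]`

`Fc1ccc([C@@H:4]2[CH2:6][CH:8]=[N:7]2)cc1>>Fc1ccc(/[CH:4]=[N:7]/[CH:8]=[CH2:6])cc1`

The two reactions drawn here belong to one class: read from left to right, each is a four-electron ring opening of a 1-azetine.

What stays the same in both reactions is the ring and the way it opens. Each reactant is a four-membered ring of three carbons and one nitrogen, holding one carbon-nitrogen double bond. The ring atoms are C4, C6, C8 and N7: C4 carries one hydrogen and one substituent, C6 is a methylene carbon, C8 carries one hydrogen and is double-bonded to N7, and N7 is also bonded to C4. One bond breaks, C6-C4, and no new connection between atoms forms. The other ring bonds change their drawn orders: C6-C8 rises to a double bond, N7-C4 rises to a double bond, and C8-N7 drops to a single bond. The one group that is changed sits directly on C4, an end of the breaking bond. In the isopropoxy member, C4 bears an oxygen that carries an isopropyl group; in the 4-fluorophenyl member, C4 bears a benzene ring directly, with fluorine para to C4. Each product is an open chain running C6, C8, N7, C4, with a terminal methylene at C6 and the member's group still on C4.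

Each structure is the one optimised in the gas phase, and the solvent model is laid on it by a single point; the two barriers have one kind of zero: the reactant at its lowest located minimum; every barrier below is an electronic energy at B3LYP-D3(BJ)/def2-SVP; two barriers that lie 1.0 kcal/mol or less apart count as too close to call.

The isopropoxy member's barrier stands at 20.6 kcal/mol and the 4-fluorophenyl member's at 25.5 kcal/mol in the gas phase, a gap of 4.9 kcal/mol with the isopropoxy member as the lower.

The isopropoxy member comes to a barrier of 20.9 kcal/mol in a conductor-like polarizable continuum model of toluene, the 4-fluorophenyl member to one of 25.7 kcal/mol; the isopropoxy member's is the lower by 4.8 kcal/mol.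

Set against the gas phase, the conductor-like model of toluene moves the isopropoxy member's barrier by +0.3 kcal/mol and the 4-fluorophenyl member's by +0.2 kcal/mol; the 4-fluorophenyl member's barrier less the isopropoxy member's makes a gap of +4.9 kcal/mol before the change and of +4.8 kcal/mol after, a move of 0.1 kcal/mol.

With 399 pairs of 336 reactions of this class counted, by size, the median move is 0.2 kcal/mol for a barrier and 0.2 kcal/mol for a gap, and eight gaps of ten move by 0.5 kcal/mol or less; 266 of the pairs have a gap that is called in the gas phase: in the conductor-like model of toluene the order is kept in 256 of these, turned round in none and too close to call in 10; this pair is among those counted.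

Where a further pair of the class comes in, the estimate of the gap in the conductor-like model of toluene is the gap in the gas phase, to within 0.5 kcal/mol in eight cases of ten; a barrier by itself moves by 0.2 kcal/mol in the median, no further than a gap (0.2 kcal/mol); these numbers are on the change of medium alone, not on how true the continuum model is.

This pair's gap moves by 0.1 kcal/mol, within the 0.5 kcal/mol that eight of ten keep; the isopropoxy member has the lower barrier in the gas phase and in the conductor-like model of toluene alike: the order holds.

How often such an estimate holds was counted on some computed cases of the class; for further cases it may hold less often.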